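Bonds to make and break, by atom label, in `C/[N:9]=[C:4](\C(F)(F)F)[O:8][c:2]1ccc(F)cc1>>C[N:9]([C:4](C(F)(F)F)=[O:8])[c:2]1ccc(F)cc1`: C2-N9 forms, C2-O8 breaks. As drawn, from left to right, this step is a Chapman rearrangement.

Left side, `C/[N:9]=[C:4](/[O:8][c:2]1ccc(F)cc1)C(F)(F)F`: an aryl imidate, a single molecule with one ring, a fluorinated benzene ring. O8 links that ring through C2 to C4, and C4 and N9 share a double bond. Right side, `CN(C(=O)C(F)(F)F)c1ccc(F)cc1`: a tertiary amide, again a single molecule with that one ring, and an isomer of the left side, atom for atom. Nothing is lost or picked up: no second product and no reagent stand on either side of the arrow, and neither side carries a formal charge.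

On the product side C2-N9 is the new bond, joining the ring carbon straight to nitrogen. C2-O8 is gone, and O8 keeps no link to the ring. The four reacting atoms are C2, O8, C4 and N9, and C2 is bound to one end of the chain O8, C4, N9 on each side of the arrow. C4 belongs to neither of those two bonds, but the drawing changes around it as well: O8-C4 rises to a double bond, and C4-N9 drops to a single bond. O8 ends as a carbonyl oxygen and N9 as the amide nitrogen. At the reacting atoms sit a methyl group on N9 and a trifluoromethyl group on C4, and the ring has a fluorine para to C2.

For both reaction energies the reactant side's energy is taken off the product side's: a difference between the reactant and the product, each at its lowest located minimum; geometries, harmonic frequencies and energies are all computed at B3LYP-D3(BJ)/def2-SVP in the gas phase; in this class one molecule becomes another; 298.15 K, every species an ideal gas at 1 atm. This step has an electronic reaction energy of -21.9 kcal/mol; in free energy it stands at -20.9 kcal/mol: a correction of +1.0 kcal/mol. The number of molecules stays the same, so translation and nearly all rotation carry over: the entropy term alone comes to +0.6 kcal/mol; zero-point energy and thermal enthalpy make up the other +0.4 kcal/mol of the correction. Over all 14,077 computed steps in which one molecule becomes another, whatever their class, none larger than 26 non-hydrogen atoms, the middle one of the corrections is 0.0 kcal/mol; four in five stay between -1.7 kcal/mol and +2.8 kcal/mol; for a step whose class is not counted, that gives: the electronic reaction energy as it stands, margin 2.8 kcal/mol. In this one class 151 steps are counted: median correction +1.0 kcal/mol, four fifths of them between +0.4 kcal/mol and +1.9 kcal/mol; the step told here stands inside that range. The finer rule puts the reaction energy in free energy of a further step of the class at its electronic reaction energy plus 1.0 kcal/mol, margin 0.9 kcal/mol, as far as that range reaches from the median; a margin here is on the correction alone, not on the reaction energy's own accuracy. Worked on this step, the rule by the count of molecules keeps -21.9 kcal/mol; computed: -20.9 kcal/mol; 1.0 kcal/mol apart, inside the count's margin of 2.8 kcal/mol. The class's rule on this step: -21.9 kcal/mol plus 1.0 kcal/mol gives -20.9 kcal/mol, which is the computed value to the tenth; of the two the class's rule lands nearer.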